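Student: In `O=C(C(F)(F)F)[C:8]#[N+:7][S-:6].CN(C)C(=O)[C:5]#[N:1]>>CN(C)C(=O)[c:5]1[s:6][n:7][c:8](C(=O)C(F)(F)F)[n:1]1`, which bonds have to change, and what does the path look like from one end to the other?

Tutor: Let us begin with the bonds. Two have to be made: C8-N1 and S6-C5. Each of them joins one molecule to the other, so the two partners end up as a single molecule.

Now read the partners one at a time. The left-hand molecule, `O=C([C:8]#[N+:7][S-:6])C(F)(F)F`, holds a chain of three atoms: S6, N7 and C8. S6 carries the formal negative charge and N7 the formal positive charge, and N7 is joined to C8 by a triple bond. C8 also bears a carbonyl group, and the carbon of that carbonyl group bears the trifluoromethyl group.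

The other molecule, `CN(C)C(=O)[C:5]#[N:1]`, has two atoms that matter here, C5 and N1, and a triple bond joins them. Together they make up its cyano group. C5 also bears the dimethylamide group, through that group's carbonyl carbon.

Now look at the right-hand side, `CN(C)C(=O)[c:5]1[n:1][c:8](C(=O)C(F)(F)F)[n:7][s:6]1`. This molecule contains a five-membered ring. Go round it from S6 and you meet N7, C8, N1 and C5, and then you are back at S6. The drawing has lost both formal charges. The carbonyl group with its trifluoromethyl group is still on C8, and the dimethylamide group is still on C5. C8-N7 and N1-C5, drawn as triple bonds on the left, are ring bonds on the right. So each new bond runs between an end of one chain and an end of the other: C8 meets N1, and S6 meets C5.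

The step drawn here, read from left to right, is a 1,3-dipolar cycloaddition of a nitrile sulfide to a nitrile.

With the structures read, we can walk along the path. Unless something else is named, an energy here is an electronic energy at B3LYP-D3(BJ)/def2-SVP in the gas phase, and a barrier is counted from the complex of the two partners. By bond order is meant the Wiberg bond order in the IAO basis. The atoms to watch are C8 and N1 on one side, S6 and C5 on the other. In the calculation, 24% into the stretch of the path in which the bonds change, the electronic energy at B3LYP-D3(BJ)/def2-SVP in the gas phase stands at 12.1 kcal/mol above the complex of the two partners; C8-N1 is 2.41 Å long (bond order 0.11), S6-C5 is 2.64 Å long (0.17).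

Where does the transition state lie? The transition state comes at 37% of the stretch of the path in which the bonds change.

How high is that point? The calculation gives a barrier in electronic energy above the complex of the two partners at B3LYP-D3(BJ)/def2-SVP in the gas phase that comes to 12.8 kcal/mol. Beside it stands a barrier in electronic energy above the complex of the two partners at ωB97M-V/def2-TZVP//B3LYP-D3(BJ)/def2-SVP in the gas phase that comes to 13.3 kcal/mol.

How far have the two forming bonds come at the transition state? The two forming bonds have made 19% of their change in bond order at the transition state, on average: by that measure (under 40% early, over 60% late) it is early; where it lies on the way, in per cent of the stretch, is another measure. Along the path the bonds change in one stage.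

Now look once more at the pairs C8, N1 and S6, C5. On the computed path, 74% into the stretch of the path in which the bonds change, the electronic energy at B3LYP-D3(BJ)/def2-SVP in the gas phase stands at 7.7 kcal/mol below the complex of the two partners; C8-N1 is 1.73 Å long (bond order 0.82), S6-C5 is 2.10 Å long (0.77). At 74% of that stretch the path is not yet at its end: the energy there lies 39.9 kcal/mol above the minimum at the product end of the path. In the calculation the step has a reaction energy of -47.6 kcal/mol in electronic energy between the minima at the two ends of the path at B3LYP-D3(BJ)/def2-SVP in the gas phase. B3LYP-D3(BJ)/def2-SVP puts this step's reaction energy too high: on the same geometries ωB97M-V/def2-TZVP gives -57.7 kcal/mol.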